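The bonds to be made and broken are read off the reaction as drawn, `C[C:5]#[N+:4][S-:9].FC(F)(F)[N:2]=[CH2:8]>>C[C:5]1=[N:4][S:9][N:2](C(F)(F)F)[CH2:8]1`. C5-C8 forms and S9-N2 forms, while C5-N4 drops to a double bond and C8-N2 drops to a single bond; no atom leaves either partner. In `C[C:5]#[N+:4][S-:9]` the chain runs from the methyl group through C5 to N4 and on to S9, with the formal positive charge on N4 and the formal negative charge on S9. In `[CH2:8]=[N:2]C(F)(F)F` N2 carries the trifluoromethyl group and C8 is a methylene end. The carbon end of the chain, C5, meets C8, and the sulfur end, S9, meets N2. The product `CC1=NSN(C(F)(F)F)C1` is a five-membered ring with the methyl group on a ring carbon and the trifluoromethyl group on a ring nitrogen.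

As drawn, from left to right, this step is a 1,3-dipolar cycloaddition of a nitrile sulfide to an imine. This way round is computed here as a rival to the other one; whether partners of these two kinds take it in an experiment is not said here.

Three questions stand open about this one saddle point. How high is it? From which starting point is that height counted? What becomes of the number when the structures stay as they are and only the method for the energy changes?

For all that comes, barriers are counted from the separated molecules; unless something else is named they are given in electronic energy, in the gas phase, at ωB97M-V/def2-TZVP//B3LYP-D3(BJ)/def2-SVP. On that footing the calculation arrives at a barrier of 11.7 kcal/mol in electronic energy above the separated molecules at ωB97M-V/def2-TZVP//B3LYP-D3(BJ)/def2-SVP in the gas phase. A second count of the same saddle point yields a barrier of 19.3 kcal/mol in electronic energy above the complex of the two partners at ωB97M-V/def2-TZVP//B3LYP-D3(BJ)/def2-SVP in the gas phase. How far apart do these two zeros lie at the level on which the structures were optimised? Counted from the complex of the two partners the barrier in electronic energy at B3LYP-D3(BJ)/def2-SVP in the gas phase is 9.6 kcal/mol higher than counted from the separated molecules. Keep basis-set superposition in mind: with a double-zeta basis, partners that sit close use each other's basis functions, so the complex and the saddle point both come out a few kcal/mol too low relative to the separated molecules.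

Now the method changes while the structures stay. With the saddle point and the minima on both sides kept as optimised at B3LYP-D3(BJ)/def2-SVP, the barrier in electronic energy above the separated molecules in the gas phase comes to 6.2 kcal/mol at B3LYP-D3(BJ)/def2-SVP, 14.2 kcal/mol at B3LYP/6-31G(d), 12.7 kcal/mol at M06-2X/def2-TZVP, 10.9 kcal/mol at ωB97X-D/def2-SVP and 11.7 kcal/mol at ωB97M-V/def2-TZVP. Each alternative can be held against the level of the geometry, one at a time. In electronic energy in the gas phase, the change from B3LYP-D3(BJ)/def2-SVP to B3LYP/6-31G(d)//B3LYP-D3(BJ)/def2-SVP raises the barrier, counted from the separated molecules, by 8.0 kcal/mol. Likewise, in electronic energy in the gas phase, the change from B3LYP-D3(BJ)/def2-SVP to M06-2X/def2-TZVP//B3LYP-D3(BJ)/def2-SVP raises the barrier, counted from the separated molecules, by 6.5 kcal/mol. In the last of the three, in electronic energy in the gas phase, the change from B3LYP-D3(BJ)/def2-SVP to ωB97X-D/def2-SVP//B3LYP-D3(BJ)/def2-SVP raises the barrier, counted from the separated molecules, by 4.7 kcal/mol.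

That leaves the question of where the step leads. The step shows a reaction energy of -32.3 kcal/mol in electronic energy between the minima at the two ends of the path at ωB97M-V/def2-TZVP//B3LYP-D3(BJ)/def2-SVP in the gas phase. The same two minima give a reaction energy of -22.2 kcal/mol in electronic energy between the minima at the two ends of the path at B3LYP-D3(BJ)/def2-SVP in the gas phase.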